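The bonds to be made and broken are named by the atom labels of the reaction `CC(C)(C)O[C:3](=[CH2:9])[CH2:8][O:2][S@:5](C)=O>>CC(C)(C)O[C:3]([CH2:9][S@@:5](C)(=O)=[O:2])=[CH2:8]`. The step drawn here, read from left to right, is a [2,3] rearrangement of an allyl sulfinate to an allyl sulfone. C9-S5 forms and C8-O2 breaks. In the reactant, C8 is a methylene carbon bonded to C3 and to O2, and O2 is singly bonded to S5. C3 carries a tert-butoxy group through its ether oxygen and is doubly bonded to the terminal methylene carbon C9. S5 carries a methyl group, O2, a doubly bonded oxygen and a lone pair, and as drawn it is a stereocentre. C3-C8 rises to a double bond, C9-C3 drops to a single bond, and O2-S5 rises to a double bond. In the product, S5 bears two doubly bonded oxygens, the methyl group and C9, and it is no stereocentre; C8 is now the terminal methylene carbon. At the saddle point the reacting atoms form a ring of five atoms. Each barrier stands above the reactant at its lowest located minimum; no structure was relaxed in a solvent model: each such model acts on the gas-phase geometries as they are; the level is B3LYP-D3(BJ)/def2-SVP throughout, and the kind of energy is electronic. For this step a barrier of 38.4 kcal/mol in a conductor-like polarizable continuum model of acetonitrile stands beside one of 38.9 kcal/mol in the SMD (solvation model based on density) continuum model of acetonitrile: a change of +0.5 kcal/mol. In the class as counted, 96 steps, the same change of model shifts the barrier by +0.5 kcal/mol in the median, and by +0.3 kcal/mol to +0.9 kcal/mol in eight of ten; this step belongs to those counted and lies within that span. For a further step that belongs to this class, the class's rule gives that step's barrier in the SMD model of acetonitrile as the one in the conductor-like model of acetonitrile plus 0.5 kcal/mol; the margin on that is 0.4 kcal/mol (so far does the span reach from its median); the margin speaks of the shift alone and leaves open whether either model is right; with 0.4 kcal/mol of margin on 0.5 kcal/mol, eight cases of ten share the sign of the shift, while its size runs from +0.3 kcal/mol to +0.9 kcal/mol. Put to this step, the rule gives 38.4 kcal/mol plus 0.5 kcal/mol, or 38.9 kcal/mol: to the tenth the barrier computed in the SMD model of acetonitrile; with nothing added the gap would be 0.5 kcal/mol.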